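`CC(C)c1cccc[n:4]1.[CH2:5]1[O:9][O:3]1`

The ring nitrogen N4 of `CC(C)c1cccc[n:4]1` has an isopropyl group on the carbon right next to it. Its partner `[CH2:5]1[O:9][O:3]1` is a three-membered ring. Within that ring, C5 is a methylene carbon joined to both O9 and O3, and O9 is also joined to O3. The step as drawn is `CC(C)c1cccc[n:4]1.[CH2:5]1[O:9][O:3]1>>CC(C)c1cccc[n+:4]1[O-:9].[CH2:5]=[O:3]`. As drawn, from left to right, this step is an oxidation of a pyridine at nitrogen to its N-oxide by a dioxirane. N4-O9 forms, O9-O3 breaks and O9-C5 breaks, while O3-C5 rises to a double bond. On the right-hand side N4 carries a formal positive charge and O9 a formal negative one.

The forecaster pictured the lone pair of N4 attacking O9. The forecaster judged N4 a good nucleophile for so weak a peroxide link. The forecaster reasoned that the isopropyl group would help N4 as a donor and would also stand in its way. The net effect on the barrier was expected to be slight. The forecaster argued that the weak O9-O3 link would respond first to the lone pair. O9-C5 was expected to stay largely intact until past the saddle. The forecaster reasoned that a strongly exothermic step should have an early transition state. The path should run in one stage through a single saddle.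

Now to the path. For everything that comes next, energies are given in electronic energy at B3LYP-D3(BJ)/def2-SVP in the gas phase and a barrier is counted from the complex of the two partners, unless something else is named. The charges are IAO charges and the bond orders are of Wiberg's kind, in the IAO basis. For the three bonds at O9, the point at 2% of the stretch of the path in which the bonds change has an electronic energy at B3LYP-D3(BJ)/def2-SVP in the gas phase of 6.4 kcal/mol above the complex of the two partners, with 2.24 Å for N4-O9 (bond order 0.09), 1.56 Å for O9-O3 (0.87), 1.37 Å for O9-C5 (0.96).

Where does the transition state lie? The transition state lies at 45% of the stretch of the path in which the bonds change. The blind forecast that the transition state would be early holds: early or late is judged here by the bond orders: on average the three forming and breaking bonds have come 37% of their way at the transition state (early under 40%, late over 60%), which makes it early; the place on the way, in per cent of the stretch, is a second measure.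

Which bond has moved furthest at that transition state? O9-O3 is further along than N4-O9 at the transition state, and N4-O9 is further along than O9-C5 at the transition state.

How high is the pass? The step faces a 22.6 kcal/mol barrier at ωB97M-V/def2-TZVP//B3LYP-D3(BJ)/def2-SVP in the gas phase, in electronic energy, above the complex of the two partners. For the path itself, the climb comes to a 13.6 kcal/mol barrier at B3LYP-D3(BJ)/def2-SVP in the gas phase, in electronic energy, above the complex of the two partners. The blind forecast of 15.0 kcal/mol for the barrier in electronic energy above the complex of the two partners at B3LYP-D3(BJ)/def2-SVP in the gas phase lies 1.4 kcal/mol over the calculated value and counts as a hit.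

Do the two bonds that break at O9 go together or one after the other? O9-O3 has made half of its change by 41% of the stretch of the path in which the bonds change, while O9-C5 has made half of its change by 68% of that stretch. The blind forecast that O9-O3 would change before O9-C5 along the path holds: along the path O9-O3 changes before O9-C5.

How many stages does the path take? The forecast that the path would run in one stage holds: the path runs in one stage.

Turn once more to the three bonds at O9: the point at 99% of the stretch of the path in which the bonds change has an electronic energy at B3LYP-D3(BJ)/def2-SVP in the gas phase of 25.0 kcal/mol below the complex of the two partners, with 1.28 Å for N4-O9 (bond order 1.21), 2.48 Å for O9-O3 (0.06), 2.03 Å for O9-C5 (0.17). At 99% of that stretch the path is not yet at its end: the energy there lies 13.2 kcal/mol above the minimum at the product end of the path. The calculation gives a reaction energy of -38.2 kcal/mol at B3LYP-D3(BJ)/def2-SVP in the gas phase, in electronic energy, between the minima at the two ends of the path.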